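`CC(C)O[C:9](=[O:10])[CH:5]=[C:8]=[O:1].C[C:7]#[CH:2]>>CC(C)O[c:9]1[o:10][c:7](C)[cH:2][c:8](=[O:1])[cH:5]1`

`CC(C)O[C:9](=[O:10])[CH:5]=[C:8]=[O:1].FC(F)(F)[C:7]#[CH:2]>>CC(C)O[c:9]1[o:10][c:7](C(F)(F)F)[cH:2][c:8](=[O:1])[cH:5]1`

One class holds both reactions shown: taken from left to right as drawn, either one is a [4+2] cycloaddition of an alpha-oxoketene with an alkyne to a 4H-pyran-4-one.

The alpha-oxoketene is the same in both reactions: the methyl member and the trifluoromethyl member each start from `CC(C)O[C:9](=[O:10])[CH:5]=[C:8]=[O:1]`. Reading along its chain from the ester end gives O10, C9, C5, C8 and O1, with O10 as the carbonyl oxygen of the ester group and O1 as the oxygen of the ketene. Beside it on the left-hand side stands a terminal alkyne with the triple bond C7-C2 and a hydrogen on C2: `[CH:2]#[C:7]C` in the methyl member, `[CH:2]#[C:7]C(F)(F)F` in the trifluoromethyl member. The right-hand side holds a single molecule in each case, `C[c:7]1[cH:2][c:8](=[O:1])[cH:5][c:9](OC(C)C)[o:10]1` for the methyl member and `CC(C)O[c:9]1[cH:5][c:8](=[O:1])[cH:2][c:7](C(F)(F)F)[o:10]1` for the trifluoromethyl member. Its six-membered ring runs O10, C7, C2, C8, C5, C9. In both members the right-hand side has two new bonds, O10-C7 and C8-C2, and these close the ring. No pair of bonded atoms comes apart. Drawn in one ring form, C9-C5 rises to a double bond, O10-C9 drops to a single bond, C5-C8 drops to a single bond, and the triple bond C7-C2 is now a double bond. The one group that differs is the one on C7, methyl in the methyl member and trifluoromethyl in the trifluoromethyl member. On the left-hand side it sits directly on the alkyne carbon C7. On the right-hand side it sits directly on the ring carbon C7, the atom that carries the new bond to O10.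

A reaction energy is, for both members, the difference between the separate, relaxed molecules of the two sides, left-hand side subtracted from right-hand side; lower means more negative or less positive, and a lower member is named only where the two differ by more than 1.0 kcal/mol; gas phase and electronic energy are common to the four reaction energies; structures are not part of the comparison: reactants and products are those optimised at B3LYP-D3(BJ)/def2-SVP for both levels. At M06-2X/def2-TZVP, -44.1 kcal/mol is computed as the reaction energy of the methyl member, -45.6 kcal/mol as that of the trifluoromethyl member; the two differ by 1.5 kcal/mol, with the trifluoromethyl member the lower. The methyl member has a reaction energy of -44.2 kcal/mol at ωB97M-V/def2-TZVP, the trifluoromethyl member one of -45.4 kcal/mol; the difference comes to 1.2 kcal/mol, and the lower value belongs to the trifluoromethyl member. The trifluoromethyl member's reaction energy less the methyl member's equals the energy of an exchange on paper, in which the trifluoromethyl member's reaction runs forwards and the methyl member's backwards. Between M06-2X/def2-TZVP and ωB97M-V/def2-TZVP the shifts in reaction energy are -0.1 kcal/mol for the methyl member, +0.2 kcal/mol for the trifluoromethyl member; the difference between the two changes by 0.3 kcal/mol, from -1.5 kcal/mol to -1.2 kcal/mol. Within the class (335 counted pairs from 231 reactions), the median sizes are 0.5 kcal/mol for the shift of a reaction energy and 0.3 kcal/mol for the change of a difference; in eight pairs out of ten the change stays at 0.6 kcal/mol or less; a lower member can be named at M06-2X/def2-TZVP in 215 pairs: at ωB97M-V/def2-TZVP the same member is lower in 203, the other in none, and the call is too close in 12; this pair was itself counted for the class. If a further pair from the class is to be judged, the difference at M06-2X/def2-TZVP serves as the estimate at ωB97M-V/def2-TZVP, to within 0.6 kcal/mol eight times out of ten; of the 215 ranked pairs the ranking survives in 203; one reaction energy alone shifts by 0.5 kcal/mol in the median, more than the 0.3 kcal/mol of a difference but short of double; the 0.6 kcal/mol reflects how the differences scatter, not how accurate either level is. This pair's own difference changes by 0.3 kcal/mol between the two settings, within the rule's 0.6 kcal/mol; the trifluoromethyl member stays the lower member, at M06-2X/def2-TZVP and at ωB97M-V/def2-TZVP.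

How often such an estimate holds was counted on some computed cases of the class; for further cases it may hold less often.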